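A: Start with the drawn reactant, `C/[N:8]=[N:1]/[N:5]=[O:9]`. It is an open chain of four heteroatoms. N8 carries the methyl group and is double bonded to N1. N1 is single bonded to N5, and N5 is double bonded to the terminal oxygen O9.

B: And the product?

A: `C[n:8]1[n:5]2[o:9][n:1]21`. N1 and N5 stay joined and become the shared edge of two fused three-membered rings. N8 bridges that edge on one side and O9 on the other. N1-O9 forms and N5-N8 forms, and no bond of the chain breaks. N5-O9 drops to a single bond, and N1-N8 drops to a single bond.

B: What would someone say who had only these drawings?

A: A forecaster reasoned that a cage of two small fused rings made only of nitrogen and oxygen should lie very high above the chain. It expected the transition state to stand close to the product for that reason. The forecaster thought the methyl group made N8 the more nucleophilic end, and it reasoned that the nitroso end was the electron-poor one. It therefore expected N5-N8 to close ahead of N1-O9, with the oxygen expected to swing in only beyond the top. The forecaster pictured a single barrier that would divide the path into two stages. It also expected a very large barrier, because the chain would give up both double bonds and its conjugation.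

B: Then walk the path. What are the conventions?

A: For the energies, the level is B3LYP-D3(BJ)/def2-SVP in the gas phase and the energies are given in electronic energy, unless something else is named; a barrier is counted from the minimum at the reactant end of the path. For the bonds, the bond orders are of Wiberg's kind, in the IAO basis.

B: Where do the two chain ends stand near the start of the stretch?

A: Look at the two new contacts there: at 6% of the stretch of the path in which the bonds change the electronic energy at B3LYP-D3(BJ)/def2-SVP in the gas phase is 61.1 kcal/mol above the minimum at the reactant end of the path, with N1-O9 at 1.89 Å (bond order 0.17), N5-N8 at 1.88 Å (0.21).

B: How high is the top?

A: The path's own summit amounts to a barrier of 82.5 kcal/mol in electronic energy above the minimum at the reactant end of the path at B3LYP-D3(BJ)/def2-SVP in the gas phase. The second level, on the same geometries, gives a barrier of 83.4 kcal/mol in electronic energy above the minimum at the reactant end of the path at ωB97M-V/def2-TZVP//B3LYP-D3(BJ)/def2-SVP in the gas phase.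

B: So the number from the drawings?

A: On the height, the blind forecast of 75.0 kcal/mol for the barrier in electronic energy above the minimum at the reactant end of the path at B3LYP-D3(BJ)/def2-SVP in the gas phase was 7.5 kcal/mol too low.

B: Where on the stretch does that summit sit?

A: The transition state lies at 43% of the stretch of the path in which the bonds change. The blind forecast that the transition state would be late holds: judged by how far the bond changes have come, the transition state is late.

B: Which of the two closures is further on at that summit?

A: In the optimised saddle point, at the transition state, N1-O9 and N5-N8 are about equally far along. Along the stretch, N5-N8 reaches half of its change at 31% of the stretch of the path in which the bonds change, and N1-O9 reaches half of its change at 34% of that stretch. Both points come before the summit, so the guess that the oxygen would swing in only beyond the top does not hold.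

B: Does that decide a sequence?

A: As to the sequence, the blind forecast that N5-N8 would change before N1-O9 along the path stays open: the calculation does not settle it.

B: And the shape of the path as a whole?

A: The forecast that the path would run in two stages does not hold: the path runs in one stage.

B: What is there to look at on the product side of the summit?

A: The same two bonds of the cage, now past the top: at 76% of the stretch of the path in which the bonds change the electronic energy at B3LYP-D3(BJ)/def2-SVP in the gas phase is 77.3 kcal/mol above the minimum at the reactant end of the path, with N1-O9 at 1.50 Å (bond order 0.90), N5-N8 at 1.73 Å (0.83).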